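`COC(=O)C[N+:1](=[CH2:7])[O-:5].CC/[CH:3]=[CH:2]/C=O`

The bonds of this step change within a ring of five atoms: C7, N1 and O5 of `COC(=O)C[N+:1](=[CH2:7])[O-:5]`, and C2 and C3 of `CC/[CH:3]=[CH:2]/C=O`. In the first molecule N1 carries a formal positive charge and O5 a formal negative one, with C7 as a methylene end doubly bonded to N1. In the second, C2 bears the aldehyde group and C3 the ethyl group. Two bonds form, C7-C2 and O5-C3, and the product `CC[C@@H:3]1[O:5][N:1](CC(=O)OC)[CH2:7][C@H:2]1C=O` holds a five-membered ring. In the same step C7-N1 drops to a single bond, and C2-C3 drops to a single bond as well. The transition state located for this union is the endo one, with the enal s-trans.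

How high does this saddle point lie, and how far does the answer depend on what is meant by the barrier? A convention is needed at this point: energies are given in electronic energy at ωB97M-V/def2-TZVP//B3LYP-D3(BJ)/def2-SVP in the gas phase, unless something else is named, and a barrier is counted from the separated molecules. Under that convention the cycloaddition has a barrier in electronic energy above the separated molecules at ωB97M-V/def2-TZVP//B3LYP-D3(BJ)/def2-SVP in the gas phase that comes to 7.6 kcal/mol.

The kind of energy comes next. Zero-point energy is the vibrational energy that a molecule keeps even in its lowest quantum state. With this term included, the calculation yields a barrier in electronic energy with zero-point energy above the separated molecules at ωB97M-V/def2-TZVP//B3LYP-D3(BJ)/def2-SVP in the gas phase that comes to 9.6 kcal/mol. The thermal terms then lead to a barrier in enthalpy above the separated molecules at ωB97M-V/def2-TZVP//B3LYP-D3(BJ)/def2-SVP in the gas phase that comes to 8.8 kcal/mol. What becomes of the figure once it is quoted as a free energy? The same saddle point then shows a barrier in free energy (harmonic, 1 atm) above the separated molecules at ωB97M-V/def2-TZVP//B3LYP-D3(BJ)/def2-SVP in the gas phase that comes to 23.8 kcal/mol. At the geometry's own level, going from electronic energy to free energy (harmonic, 1 atm) at B3LYP-D3(BJ)/def2-SVP in the gas phase raises the barrier, counted from the separated molecules, by 16.2 kcal/mol. A different handling of the soft vibrations gives a barrier in free energy (low modes after Grimme, 1 atm) above the separated molecules at ωB97M-V/def2-TZVP//B3LYP-D3(BJ)/def2-SVP in the gas phase that comes to 24.2 kcal/mol. The standard state is a further choice, and the computed value becomes a barrier in free energy (harmonic, 1 M) above the separated molecules at ωB97M-V/def2-TZVP//B3LYP-D3(BJ)/def2-SVP in the gas phase that comes to 21.9 kcal/mol. Both choices combined produce a barrier in free energy (low modes after Grimme, 1 M) above the separated molecules at ωB97M-V/def2-TZVP//B3LYP-D3(BJ)/def2-SVP in the gas phase that comes to 22.3 kcal/mol.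

What do other levels make of the same geometries? Side by side, with the saddle point and the minima on both sides kept as optimised at B3LYP-D3(BJ)/def2-SVP, the barrier in electronic energy above the separated molecules in the gas phase comes to 0.6 kcal/mol at B3LYP-D3(BJ)/def2-SVP, 7.5 kcal/mol at B3LYP-D3(BJ)/def2-TZVP, 5.8 kcal/mol at M06-2X/6-311+G(d,p), 7.9 kcal/mol at ωB97X-D/6-311+G(d,p) and 7.6 kcal/mol at ωB97M-V/def2-TZVP. As shifts, set against B3LYP-D3(BJ)/def2-SVP, B3LYP-D3(BJ)/def2-TZVP//B3LYP-D3(BJ)/def2-SVP raises the barrier, counted from the separated molecules, by 6.9 kcal/mol, both in electronic energy in the gas phase. Likewise, set against B3LYP-D3(BJ)/def2-SVP, M06-2X/6-311+G(d,p)//B3LYP-D3(BJ)/def2-SVP raises the barrier, counted from the separated molecules, by 5.2 kcal/mol, both in electronic energy in the gas phase. For the third alternative, set against B3LYP-D3(BJ)/def2-SVP, ωB97X-D/6-311+G(d,p)//B3LYP-D3(BJ)/def2-SVP raises the barrier, counted from the separated molecules, by 7.3 kcal/mol, both in electronic energy in the gas phase.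

The medium is treated by continuum models of two solvents, each in two variants. For toluene, going from the gas phase to a conductor-like polarizable continuum model of toluene at B3LYP-D3(BJ)/def2-SVP, in electronic energy, raises the barrier, counted from the separated molecules, by 2.8 kcal/mol. In the other toluene model, going from the gas phase to the SMD (solvation model based on density) continuum model of toluene at B3LYP-D3(BJ)/def2-SVP, in electronic energy, raises the barrier, counted from the separated molecules, by 3.4 kcal/mol. For acetonitrile, going from the gas phase to a conductor-like polarizable continuum model of acetonitrile at B3LYP-D3(BJ)/def2-SVP, in electronic energy, raises the barrier, counted from the separated molecules, by 5.4 kcal/mol. Finally, going from the gas phase to the SMD (solvation model based on density) continuum model of acetonitrile at B3LYP-D3(BJ)/def2-SVP, in electronic energy, raises the barrier, counted from the separated molecules, by 5.1 kcal/mol.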